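Begin with the drawing: `Cc1nc(N)n[c:8]([O-:1])c1N1CCN(c2ccc([N+](=O)[O-])cc2)CC1.[CH3:2][Br:6]>>Cc1nc(N)n[c:8]([O:1][CH3:2])c1N1CCN(c2ccc([N+](=O)[O-])cc2)CC1.[Br-:6]`. In the left-hand structures O1 carries the formal negative charge and is bonded to C8, a ring carbon whose ring neighbours are a ring nitrogen and a carbon bearing a piperazine nitrogen. C2 bears three hydrogens and Br6. On the right O1 is bonded to both C8 and C2, and Br6 stands alone as bromide with a formal negative charge.

What happens here is a halide displacement at carbon by an aryloxide.

Two bonds change as drawn: O1-C2 forms and C2-Br6 breaks. How high is the saddle point between the two sides? Does that height stay the same when the kind of energy changes? And does it stay the same when the zero of the count changes?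

Turning to energies, the zero is the separated molecules, with gas-phase electronic energy, unless said otherwise. The source of geometries and energies is a neural network potential, OrbMol v2. For the saddle point between the two sides, the calculation yields a 5.0 kcal/mol barrier above the separated molecules, in electronic energy. The path began from one initial conformer.

Next comes the kind of energy. What becomes of this height in free energy? The treatment of low modes after Grimme places each vibration's entropy between that of a harmonic oscillator and that of a free rotor, the softer vibrations standing closer to the rotor, while zero-point energy and enthalpy stay harmonic. Free energy (298 K and 1 atm, low modes treated after Grimme) instead of electronic energy lifts the barrier measured from the separated molecules by 11.4 kcal/mol. The step carries a 16.4 kcal/mol barrier above the separated molecules, in free energy.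

Now the zero. From where is the barrier counted? The two reactants can stand apart, or they can stand together as a pair, and that pair is a minimum with a claim of its own to be the starting point. For the pair, the electronic energy gives a 15.0 kcal/mol barrier above the complex of both partners, in electronic energy. From the two partners' complex the electronic barrier is 10.0 kcal/mol higher than from the separate molecules. What does free energy give for the pair? Here the step shows a 15.9 kcal/mol barrier above the complex of the two partners, in free energy. The potential imitates ωB97M-V in def2-TZVPD.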